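Which groups sit on or next to the reacting atoms? The reaction as drawn, `Cl[C:1]1=[CH:4][CH2:9][N:7]=[N:2][C@@H:6]1c1ccccc1>>Cl/[C:1]([CH:4]=[CH2:9])=[CH:6]/c1ccccc1.[N:7]#[N:2]`, carries a phenyl group and one hydrogen on C6, while C9 is a methylene carbon with two hydrogens. Chlorine stands on C1, the ring neighbour of C6, and C4, the ring neighbour of C9, bears one hydrogen.

The step drawn here, read from left to right, is a retro-Diels-Alder loss of dinitrogen from a 3,6-dihydropyridazine to a diene.

What is the molecule on the left? It is a six-membered ring that runs C1, C4, C9, N7, N2, C6 and back to C1. It holds two double bonds, C1-C4 and N2-N7, and C6 is a stereocentre as drawn.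

What stands on the right? There are two molecules: dinitrogen, made of N2 and N7, and an open chain of the four carbons C9, C4, C1 and C6, with the chlorine and the phenyl group on the last two.

Which bonds are gone? C9-N7 breaks and C6-N2 breaks, and these are the only two links between the nitrogen pair and the carbons.

Which bonds are new? C9-C4 rises to a double bond, C1-C6 rises to a double bond and N2-N7 rises to a triple bond, while C4-C1 drops to a single bond.

A reaction energy is the difference between the separate, relaxed molecules of the two sides; one set of geometries, optimised at B3LYP-D3(BJ)/def2-SVP, serves both levels; electronic energies in the gas phase are used throughout.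

The reaction energy of this step is -34.1 kcal/mol at B3LYP-D3(BJ)/def2-SVP, -40.1 kcal/mol at B3LYP-D3(BJ)/def2-TZVP; that is a shift of -6.0 kcal/mol.

In this class, with 345 steps counted, the median shift is -6.1 kcal/mol and eight of ten fall between -6.6 kcal/mol and -5.5 kcal/mol; this step is among those counted and lies inside that span.

With a further step of this class in hand, take 6.1 kcal/mol off its reaction energy at B3LYP-D3(BJ)/def2-SVP to estimate the one at B3LYP-D3(BJ)/def2-TZVP, usually to within 0.6 kcal/mol, as far as that span reaches from the median; what the margin covers is the shift's spread among the counted steps, not the error of either level.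

This step by the rule: -34.1 kcal/mol less 6.1 kcal/mol comes to -40.2 kcal/mol, against -40.1 kcal/mol at B3LYP-D3(BJ)/def2-TZVP, a gap of 0.1 kcal/mol, inside the margin.

How often such an estimate holds was counted on some computed cases of the class; for further cases it may hold less often.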